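Which bonds change in each of the following reactions, and what does the calculation give for the climb from the starting structures to the saddle point of each?

`C[N:3]=[C:10]=N` and `C[CH:1]=O` are the starting structures of the first reaction. `C[CH:12]=[CH2:5]` and `[H]/N=[CH:8]/[O:4]C` are the starting structures of the second reaction. The carbodiimide carries a methyl group on N3, and a double bond links N3 to C10; another double bond links C10 to a terminal nitrogen that bears a hydrogen. Acetaldehyde, its partner, has C1 as the aldehyde carbon, with a methyl group, the carbonyl oxygen and H1 attached. Propene has a methyl group on C12, and a double bond links C12 to the methylene end, C5. Its partner is a methyl imidate: C8 bears a hydrogen, a double bond to a nitrogen with a hydrogen of its own, and O4, and O4 carries a methyl group.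

The first reaction in full is `C[N:3]=[C:10]=N.C[CH:1]=O>>[H]/N=[C:10](/[NH:3]C)[C:1](C)=O`. Here C1-H1 breaks and N3-H1 forms, and H1 moves from the aldehyde carbon to the nitrogen with the methyl group. C10-C1 forms, and N3-C10 drops to a single bond. C10 starts with two double bonds and ends with a double bond to the terminal nitrogen and single bonds to N3 and C1. The product is an amidine with an acetyl group on C10: N3 now bears its methyl group and the former H1, and the carbonyl oxygen stays on C1, which has become a ketone carbon. At the saddle point the reacting atoms C1, H1, N3 and C10 form a ring of four atoms.

The second reaction in full is `C[CH:12]=[CH2:5].[H]/N=[CH:8]/[O:4]C>>[H]/N=[CH:8]/[CH:12](C)[CH2:5][O:4]C`. Here C8-C12 forms and C12-C5 drops to a single bond. C8-O4 breaks and O4-C5 forms, and the methoxy group moves from C8 to C5. C8 keeps its hydrogen and its double bond to nitrogen. C12 ends with single bonds to its methyl group, its hydrogen, C8 and C5. The product is an open chain with an imine at one end and an ether at the other, the ether oxygen being O4 on C5. At the saddle point the reacting atoms C8, C12, C5 and O4 form a ring of four atoms.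

Both reactions share one outline. A single bond of a partner breaks, and its two ends add across a double bond of the other partner. A new carbon-carbon bond forms in each. Each product keeps an imine with a hydrogen on its nitrogen, and none of the changing bonds ends at that nitrogen. The methyl groups stay on the atoms that carried them at the start. None of the structures drawn has a ring or a formal charge. The moving part differs. In the carbodiimide reaction the atom that moves is H1. In the propene reaction the group that moves is a methoxy group attached through O4. The double bond that is used up differs too: a carbon-nitrogen double bond in the carbodiimide, a carbon-carbon double bond in propene.

For the pair as drawn, one or more of the bonds that form or break in the first reaction end at a hydrogen atom, in the second reaction none does; both start from two molecules and end as one; the two are paired because their electronic barriers lie within 5.0 kcal/mol, their heavy atoms within three, they share no molecule and are not of one class.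

In the carbodiimide the hydrogens sit on the methyl group and on the terminal nitrogen, and in acetaldehyde on the methyl group and on the aldehyde carbon. In propene they sit on the methyl group and on both carbons of the double bond, and in the imidate on the methyl group, on C8 and on the imine nitrogen.

The level is ωB97M-V/def2-TZVP on geometries from B3LYP-D3(BJ)/def2-SVP in the gas phase throughout; each barrier is counted from the separated molecules. A frequency calculation at B3LYP-D3(BJ)/def2-SVP gives the zero-point and thermal terms; the temperature is 298.15 K. The first reaction's barrier in kcal/mol: electronic energy 69.4; with zero-point energy 67.0; enthalpy 66.8; free energy (harmonic, 1 atm) 77.2; free energy (low modes after Grimme, 1 M) 76.2. The second reaction's barrier in kcal/mol: electronic energy 68.2; with zero-point energy 68.3; enthalpy 67.7; free energy (harmonic, 1 atm) 80.2; free energy (low modes after Grimme, 1 M) 78.6. From 1 atm to 1 M both free-energy barriers fall by 1.9 kcal/mol at 298.15 K (RT ln 24.46): in each reaction two molecules become one saddle point. The low modes' treatment after Grimme moves the first reaction's barrier by about +0.9 and the second's by about +0.4 kcal/mol in the last step, apart from the standard state.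

The first reaction's barrier is the higher by 1.2 kcal/mol in electronic energy and the lower by 2.4 kcal/mol in free energy (low modes after Grimme, 1 M): the two have changed places. Zero-point energy changes the first reaction's barrier less the second's by -2.5, the step to enthalpy by +0.4, the step to free energy by -2.1 and the last step by +0.6 kcal/mol; a plus raises the first reaction's barrier against the second's. The largest of the four parts is that of zero-point energy; among pairs of this kind (a hydrogen at the changing bonds in one reaction alone; both from two molecules to one) chosen as this one is, computed alike, in which one step leads at all, it is that step in 57 of every 100; what zero-point energy gives, the last step takes back in part. Adding zero-point energy moves the first reaction's barrier by -2.4 and the second reaction's by +0.1 kcal/mol: the first reaction's step is the lower.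

C1-H1 sits at the aldehyde end of acetaldehyde, on the carbon that also bears the carbonyl oxygen and the methyl group. Before anything changes the first reaction has eight bonds to hydrogen as drawn, the second eleven. The first reaction has eight modes above 2,500 cm-1 in the two separate molecules and seven at the saddle point; the second has eleven and eleven; in both the first count equals the number of bonds to hydrogen atoms; the first reaction has one such mode fewer at its saddle point and one bond to hydrogen that breaks, C1-H1; the second reaction has none fewer and none that breaks. Of the two zero-point steps the modes above 2,500 cm-1 give -4.0 in the first reaction and -0.2 kcal/mol in the second, the lower in the first reaction; all other modes together give +1.6 in the first and +0.3 kcal/mol in the second. As in 67 of 100 pairs of this kind, the reaction with a hydrogen among the atoms whose bonds form or break has the lower zero-point step; this share is counted over all pairs of the kind, and asks only which zero-point step is the lower. Stretches of bonds to hydrogen make up the modes above 2,500 cm-1; the first reaction's saddle point has one such stretch fewer than the two separate molecules, that of the bond to hydrogen that breaks, and that stretch's zero-point energy comes off the barrier; of the gap of 3.8 kcal/mol that the modes above 2,500 cm-1 put between the two zero-point steps, all other modes together close 1.3 kcal/mol again.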